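The bonds to make and to break are found by reading the atom labels across `C[N-:3][N+:7]#[C:9]C(F)(F)F.CC(C)([N+](=O)[O-])[CH:1]=[O:6]>>CC(C)([N+](=O)[O-])[C@H:1]1[N:3](C)[N:7]=[C:9](C(F)(F)F)[O:6]1`.

The step drawn here, read from left to right, is a 1,3-dipolar cycloaddition of a nitrile imine to a carbonyl group.

Two bonds form: C9-O6 and N3-C1. No pair of atoms bonded on the left side comes apart on the right, and the drawing has no bond that breaks. O6-C1 drops to a single bond: it is a carbonyl double bond on the left and a ring bond on the right. C9-N7 is drawn as a triple bond on the left and as a double bond on the right.

The first molecule, `C[N-:3][N+:7]#[C:9]C(F)(F)F`, is an open chain of N3, N7 and C9. N3 bears a methyl group and a negative formal charge, N7 bears a positive formal charge, and C9 carries a trifluoromethyl group. The second molecule, `CC(C)([CH:1]=[O:6])[N+](=O)[O-]`, is an aldehyde. Its C1 bears one hydrogen and a double bond to O6, and it is joined to a carbon that carries two methyl groups and a nitro group.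

The product, `C[N:3]1[N:7]=[C:9](C(F)(F)F)[O:6][C@H:1]1C(C)(C)[N+](=O)[O-]`, is a single molecule built on a five-membered ring, which runs C1, N3, N7, C9, O6 and back to C1. The ring holds two carbons, two nitrogens and one oxygen, and its atoms carry no formal charge; the formal charges left in the product stand on the nitro group. C1 now bears four different groups and is drawn with one configuration.

Electronic energies in the gas phase are used throughout; the geometries come from B3LYP-D3(BJ)/def2-SVP and stay the same at both levels; by reaction energy is meant the difference between the separate, relaxed molecules of the two sides.

This step's reaction energy reads -56.8 kcal/mol at B3LYP-D3(BJ)/def2-SVP and -48.8 kcal/mol at B3LYP-D3(BJ)/def2-TZVP; the shift is +8.0 kcal/mol.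

For this class (67 counted steps), the shift has its median at +6.4 kcal/mol; +5.2 kcal/mol to +7.9 kcal/mol holds eight of ten; among those counted, this step lies over that span.

Given a further step of the class, the estimate of the reaction energy at B3LYP-D3(BJ)/def2-TZVP is the value at B3LYP-D3(BJ)/def2-SVP plus 6.4 kcal/mol, give or take 1.5 kcal/mol, as far as that span reaches from the median; it is the shift's spread that the margin measures: how near either level comes to the true value is another matter.

For this step the rule yields -56.8 kcal/mol plus 6.4 kcal/mol, that is -50.4 kcal/mol, against -48.8 kcal/mol at B3LYP-D3(BJ)/def2-TZVP, a gap of 1.6 kcal/mol, outside the margin. For steps of this kind the more reliable ωB97M-V/def2-TZVP puts the reaction energy about 13 kcal/mol lower than B3LYP-D3(BJ)/def2-TZVP does, which would make it about -62 kcal/mol for this step.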